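What does it take to put a sulfur on one carbon of a triple bond and a hydrogen on the other? The step as drawn is `CC(C)(C)OC[C:5]#[CH:8].C[S:7][OH:1]>>CC(C)(C)OC[C:5](=[CH2:8])[S@@:7](C)=[O:1]`. The step drawn here, read from left to right, is a syn addition of a sulfenic acid to an alkyne over five centres, giving the vinyl sulfoxide. Partner A is `[CH:8]#[C:5]COC(C)(C)C`, which bears C5 and C8, and partner B is `C[S:7][OH:1]`, which bears O1, H1 and S7.

Start with the drawing. C8 is the end carbon of the triple bond and bears one hydrogen of its own. C5 is the inner carbon, and it bears the methylene group that leads through an oxygen to the tert-butyl group. In partner B, S7 carries a methyl group and O1, and O1 carries H1. Two bonds form, C5-S7 and C8-H1, and one breaks, O1-H1. C8-C5 is triple on the left and double on the right, and O1-S7 goes from single to double. In the product the sulfur holds its methyl group and its oxygen. How long are the reacting bonds at the transition state? Which of them has come furthest? Which partner gives up electrons?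

The saddle point has 1.55 Å for C8-H1 and 2.31 Å for C5-S7 and 1.11 Å for O1-H1 at the transition state. H1 starts from an O1-H1 distance of 0.97 Å at the reactant end of the path. The finished bonds come to a C8-H1 distance of 1.10 Å at the product end of the path and a C5-S7 distance of 1.84 Å.

Bond orders are Wiberg bond orders in the IAO basis and charges are IAO charges, at B3LYP-D3(BJ)/def2-SVP. C5-S7 has made 46% of its change in bond order at the transition state; C8-H1 has made 29% of its change in bond order, and O1-H1 has made 30% of its change in bond order. C5-S7 is further along than C8-H1 at the transition state, and C5-S7 is further along than O1-H1 at the transition state. For the moving hydrogen, along the path O1-H1 and C8-H1 change together, and at the transition state, O1-H1 and C8-H1 are about equally far along. Along the path the bonds change in one stage. On average the three forming and breaking bonds stand at 35% of their change in bond order at the transition state, and the transition state is early.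

As for the electrons, partner B has given up 0.20 e of charge at the transition state, and partner A has taken up 0.20 e of charge at the transition state. The sulfur atom has 0.32 e on S7 at the reactant end of the path and 0.63 e on S7 at the transition state. The end carbon has -0.22 e on C8 at the reactant end of the path and -0.37 e on C8 at the transition state.

How high is the climb to this point? The setting, unless another is named: electronic energy with zero-point energy, ωB97M-V/def2-TZVP//B3LYP-D3(BJ)/def2-SVP, the gas phase, with a barrier measured from the complex of the two partners. The calculation gives a barrier that comes to 14.7 kcal/mol above the complex of the two partners, in electronic energy with zero-point energy at ωB97M-V/def2-TZVP//B3LYP-D3(BJ)/def2-SVP in the gas phase.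

What does it cost to bend each partner into shape? The electronic distortion energy of partner B at B3LYP-D3(BJ)/def2-SVP in the gas phase, 12.2 kcal/mol, is smaller than that of partner A, 18.6 kcal/mol. Between the bent partners the calculation finds an electronic interaction energy of -28.5 kcal/mol between the two distorted partners at the transition state at B3LYP-D3(BJ)/def2-SVP in the gas phase.

Where does the step end? It closes with a reaction energy that comes to -24.6 kcal/mol between the minima at the two ends of the path, in electronic energy with zero-point energy at ωB97M-V/def2-TZVP//B3LYP-D3(BJ)/def2-SVP in the gas phase.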